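I begin with what is drawn. The reactant is `C/[CH:2]=[C:8](/C)[C:1](N)=[C:6](N)N`. Four carbons stand in a row: C2, C8, C1, C6. C2 carries one hydrogen and a methyl group. C8 carries a methyl group. C1 carries one amino group. C6 carries two amino groups. The product is `C[C@@H:2]1[C:6](N)(N)[C:1](N)=[C:8]1C`, a ring of four carbons.

What must change? C6-C2 forms, and that closes the ring. Nothing breaks. C1-C6 drops to a single bond. C8-C2 drops to a single bond. C1-C8 rises to a double bond. So I have one new bond between the two outer carbons, and the double bonds shift inward. In the product C6 has four single bonds, two of them to nitrogen.

How would one size this up from the structures alone? The forecaster reasoned that the whole cost should come from twisting the two outer carbons until their lobes can overlap, and from building a small ring. It reasoned that the nitrogen lone pairs should spread over all four carbons in the reactant, and that the product should keep only one enamine unit. The closure was therefore expected to cost energy. The forecaster concluded that the new bond should be fairly well developed at the saddle point, and that the barrier should stand above that of a bare diene. The methyl groups were expected to do little electronically.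

Now the saddle point. I ask about the new bond. The calculation gives C6-C2 at 2.25 Å at the transition state. On that distance: the forecast of 2.10 Å for C6-C2 came out 0.15 Å too short, which counts as a hit.

How far has the bonding come there? A word on definitions: the charges are IAO charges and the bond orders are of Wiberg's kind, in the IAO basis, at B3LYP-D3(BJ)/def2-SVP on the data set's geometries. The calculation gives a C6-C2 bond order of 0.43 at the transition state, and C6-C2 stands at 45% of its change in bond order. The three bonds of the old chain come next: the calculation gives a C1-C6 bond order of 1.14, a C1-C8 bond order of 1.50 and a C8-C2 bond order of 1.29. On where the saddle point stands between the two sides: the transition state is central.

Are the two closing carbons alike in charge? The calculation puts 0.21 e on C6 at the transition state and -0.21 e on C2.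

Now I need energies. The convention: what follows is electronic energy at B3LYP-D3/TZVP in the gas phase wherever nothing else is named, with each barrier counted from the reactant as the data set optimised it on its own. The energies are the RGD1 data set's own, at B3LYP-D3/TZVP; the set assigned the saddle point to this reaction with a trained classifier and reports no path followed from it at a DFT level; bond orders and charges are ours, at B3LYP-D3(BJ)/def2-SVP on the data set's geometries.

How high is the climb? The calculation gives a 43.8 kcal/mol barrier in electronic energy at B3LYP-D3/TZVP in the gas phase (above the reactant as the data set optimised it on its own). On the barrier: the blind forecast of 38.0 kcal/mol for the barrier in electronic energy at B3LYP-D3/TZVP in the gas phase (above the reactant as the data set optimised it on its own) came out 5.8 kcal/mol too low.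

How do the two sides compare? The calculation gives a reaction energy of 16.2 kcal/mol in electronic energy at B3LYP-D3/TZVP in the gas phase (between the molecules of the two sides, each as the data set optimised it on its own). For the ring opening again, the calculation gives a 27.6 kcal/mol reverse barrier in electronic energy at B3LYP-D3/TZVP in the gas phase (above the product as the data set optimised it on its own).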